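Before I trust any number, I look at the drawing: `C[CH2:6][S:8][S@:9](C1OCCO1)=[O:3]>>C[CH:6]=[S:8].C1COC([S:9][OH:3])O1`. C6 carries a methyl group and H6, and it is bonded to S8. S8 is bonded to S9, which carries O3 and a carbon of a ring. That ring has five members, two of them oxygen atoms. On the right side of the arrow, the former H6 stands on O3, and C6 and S8 leave as a molecule of their own. In the drawing, H6-O3 forms, H6-C6 breaks and S8-S9 breaks, while C6-S8 rises to a double bond and S9-O3 drops to a single bond.

The step drawn here, read from left to right, is a syn elimination of a thiosulfinate over five centres, giving a thiocarbonyl compound and a sulfenic acid.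

How high is the hill that this step has to cross? When somebody quotes one number for that hill, which number is it? Does it stay put when the kind of energy changes, or when the method behind the energy changes?

The setting, unless another is named: electronic energy, ωB97M-V/def2-TZVP//B3LYP-D3(BJ)/def2-SVP, the gas phase, with a barrier measured from the reactant at its lowest located minimum. On that footing the calculation places the saddle point at a barrier of 29.8 kcal/mol in electronic energy above the reactant at its lowest located minimum at ωB97M-V/def2-TZVP//B3LYP-D3(BJ)/def2-SVP in the gas phase.

Now the kinds of energy, one at a time. With zero-point energy, the step shows a barrier of 26.0 kcal/mol in electronic energy with zero-point energy above the reactant at its lowest located minimum at ωB97M-V/def2-TZVP//B3LYP-D3(BJ)/def2-SVP in the gas phase. The enthalpy of activation is the difference in heat content between the saddle point and the reactant at a given temperature and constant pressure. For this step the enthalpy term comes out as a barrier of 25.8 kcal/mol in enthalpy above the reactant at its lowest located minimum at ωB97M-V/def2-TZVP//B3LYP-D3(BJ)/def2-SVP in the gas phase. Free energy brings a barrier of 26.2 kcal/mol in free energy (harmonic, 1 atm) above the reactant at its lowest located minimum at ωB97M-V/def2-TZVP//B3LYP-D3(BJ)/def2-SVP in the gas phase. Treating the low modes after Grimme brings a barrier of 26.2 kcal/mol in free energy (low modes after Grimme, 1 atm) above the reactant at its lowest located minimum at ωB97M-V/def2-TZVP//B3LYP-D3(BJ)/def2-SVP in the gas phase. A change of standard state gives a barrier of 26.2 kcal/mol in free energy (harmonic, 1 M) above the reactant at its lowest located minimum at ωB97M-V/def2-TZVP//B3LYP-D3(BJ)/def2-SVP in the gas phase. With the Grimme treatment on that same standard state, the entry is a barrier of 26.2 kcal/mol in free energy (low modes after Grimme, 1 M) above the reactant at its lowest located minimum at ωB97M-V/def2-TZVP//B3LYP-D3(BJ)/def2-SVP in the gas phase.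

What about the method? Keep the geometries and change only the level used for the energy. Side by side, the barrier in electronic energy above the reactant at its lowest located minimum in the gas phase, always with the saddle point and the minima on both sides as optimised at B3LYP-D3(BJ)/def2-SVP, comes to 19.0 kcal/mol at B3LYP-D3(BJ)/def2-SVP, 23.6 kcal/mol at M06-2X/6-31G(d), 19.2 kcal/mol at PBE0-D3(BJ)/def2-SVP, 27.0 kcal/mol at PBE0-D3(BJ)/def2-TZVP and 29.8 kcal/mol at ωB97M-V/def2-TZVP. Counted against the geometry's own level, from B3LYP-D3(BJ)/def2-SVP to M06-2X/6-31G(d)//B3LYP-D3(BJ)/def2-SVP the barrier, counted from the reactant at its lowest located minimum, rises by 4.6 kcal/mol; both barriers are in electronic energy in the gas phase. A second comparison runs the same way: from B3LYP-D3(BJ)/def2-SVP to PBE0-D3(BJ)/def2-SVP//B3LYP-D3(BJ)/def2-SVP the barrier, counted from the reactant at its lowest located minimum, moves by 0.2 kcal/mol: the two values count as about the same; both barriers are in electronic energy in the gas phase. In a third comparison, from B3LYP-D3(BJ)/def2-SVP to PBE0-D3(BJ)/def2-TZVP//B3LYP-D3(BJ)/def2-SVP the barrier, counted from the reactant at its lowest located minimum, rises by 8.0 kcal/mol; both barriers are in electronic energy in the gas phase.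

Where does the step lead? The step shows a reaction energy that comes to 10.1 kcal/mol in electronic energy between the minima at the two ends of the path at B3LYP-D3(BJ)/def2-SVP in the gas phase. It also shows a reaction energy that comes to 18.3 kcal/mol in electronic energy between the minima at the two ends of the path at ωB97M-V/def2-TZVP//B3LYP-D3(BJ)/def2-SVP in the gas phase.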